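Which carbon of `[CH2-][N+]#Cc1ccccc1` bonds to which carbon of `C=COC`?

Let us take it slowly and start with the drawings, before any energy comes into it. In `c1ccc([C:7]#[N+:3][CH2-:8])cc1` the phenyl group sits on C7, C7 is joined to N3, and N3 is joined to C8, a bare methylene end. The formal positive charge stands on N3 and the formal negative charge on C8. In `CO[CH:2]=[CH2:4]` the methoxy group sits on C2, and C2 is joined by a double bond to C4, another bare methylene end. Each molecule therefore offers one carbon with a group on it and one carbon without. C7 and C8 are the two ends that take up new bonds, and C2 and C4 are their possible partners. That leaves exactly two ways of pairing them.

One way joins the two substituted carbons, and the reaction is then `c1ccc([C:7]#[N+:3][CH2-:8])cc1.CO[CH:2]=[CH2:4]>>CO[C@H:2]1[C:7](c2ccccc2)=[N:3][CH2:8][CH2:4]1`. Here C7-C2 forms and C8-C4 forms, and we call this the substituted carbon at substituted carbon path. The other way crosses the pairing, as `c1ccc([C:7]#[N+:3][CH2-:8])cc1.CO[CH:2]=[CH2:4]>>CO[C@H:2]1[CH2:8][N:3]=[C:7](c2ccccc2)[CH2:4]1`. There C7-C4 forms and C8-C2 forms, and we call this the substituted carbon at unsubstituted carbon path. On both paths C2-C4 drops to a single bond and C7-N3 drops from a triple to a double bond. Each product, `CO[C@@H]1CCN=C1c1ccccc1` and `CO[C@H]1CN=C(c2ccccc2)C1`, holds a five-membered ring.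

Before any calculation, what might one say about the choice? The forecaster reasoned that C4 would be the nucleophilic end of the double bond and, probably mistakenly, that C7 would be the electrophilic end of its partner, a nitrile ylide in which that carbon is usually taken as the nucleophilic end. It reasoned that the methoxy group would stabilise positive character at C2 as C8 closed onto that carbon. The forecaster thought that joining C7 to C2 would, on its view of C7, be a mismatch of polarity and that it would bring the phenyl and methoxy groups into proximity. The forecaster expected that the substituted carbon at unsubstituted carbon path would have the lower barrier, and it expected a clear gap between the two barriers.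

What follows is electronic energy at ωB97M-V/def2-TZVP on geometries from B3LYP-D3(BJ)/def2-SVP in the gas phase, with each barrier counted from the separated molecules, wherever nothing else is named. The blind forecast that the substituted carbon at unsubstituted carbon path would have the lower barrier does not hold: the barrier in electronic energy above the separated molecules at ωB97M-V/def2-TZVP//B3LYP-D3(BJ)/def2-SVP in the gas phase on the substituted carbon at substituted carbon path, 9.5 kcal/mol, is lower than that on the substituted carbon at unsubstituted carbon path, 11.4 kcal/mol. On the size of the separation, the blind forecast of 3.0 kcal/mol for the gap by which the substituted carbon at unsubstituted carbon path would lie below the other, both barriers taken in electronic energy above the separated molecules at ωB97M-V/def2-TZVP//B3LYP-D3(BJ)/def2-SVP in the gas phase, came out 4.9 kcal/mol too large.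

Now let us follow each path to its saddle point and look at the two new bonds there. By bond order is meant the Wiberg bond order in the IAO basis, at B3LYP-D3(BJ)/def2-SVP. One saddle point shows lengths of 2.36 Å for C7-C2 and 2.49 Å for C8-C4 at the transition state of the substituted carbon at substituted carbon path. How far has each bond come? C7-C2 stands at 26% of its change in bond order, and C8-C4 stands at 26% of its change in bond order. C7-C2 and C8-C4 are about equally far along at the transition state of the substituted carbon at substituted carbon path.

Its rival shows lengths of 2.38 Å for C7-C4 and 2.44 Å for C8-C2 at the transition state of the substituted carbon at unsubstituted carbon path. Asking the same question here, C7-C4 stands at 27% of its change in bond order, and C8-C2 stands at 27% of its change in bond order. At the transition state of the substituted carbon at unsubstituted carbon path, C8-C2 and C7-C4 are about equally far along.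

Where do the two saddle points sit along their paths? The transition state is early in both paths.

Past the saddle points come the products, and the reaction energy in electronic energy between the separate, relaxed molecules of the two sides at ωB97M-V/def2-TZVP//B3LYP-D3(BJ)/def2-SVP in the gas phase on the substituted carbon at substituted carbon path, -73.2 kcal/mol, is higher than that on the substituted carbon at unsubstituted carbon path, -74.6 kcal/mol.

Now set the two paths side by side. The substituted carbon at substituted carbon path is favoured over the substituted carbon at unsubstituted carbon path, of the paths computed. Put as a gap, the barrier in electronic energy above the separated molecules at ωB97M-V/def2-TZVP//B3LYP-D3(BJ)/def2-SVP in the gas phase of the substituted carbon at unsubstituted carbon path lies 1.9 kcal/mol above that of the substituted carbon at substituted carbon path. A closing comparison uses the energies from the geometry optimisations themselves, and there the barrier in electronic energy above the separated molecules at B3LYP-D3(BJ)/def2-SVP in the gas phase on the substituted carbon at unsubstituted carbon path, 8.1 kcal/mol, is higher than that on the substituted carbon at substituted carbon path, 5.7 kcal/mol.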